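`C[C@@H:1]1[CH2:7][C:2](c2c(F)c(F)c(F)c(F)c2F)=[N:3]1>>C/[CH:1]=[N:3]/[C:2](c1c(F)c(F)c(F)c(F)c1F)=[CH2:7]`

`CC(=O)[C:2]1=[N:3][C@@H:1](C)[CH2:7]1>>CC(=O)[C:2](/[N:3]=[CH:1]/C)=[CH2:7]`

Taken from left to right as drawn, the one reaction is a four-electron ring opening of a 1-azetine and so is the other.

The pentafluorophenyl member and the acetyl member differ in the group on C2, and in that alone. On the left-hand side of each reaction stands a four-membered ring holding one nitrogen atom. Its atoms run C1, C7, C2, N3 and back to C1, with the double bond between C2 and N3. On the right-hand side stands an open chain in the sequence C1, N3, C2, C7, with a double bond at each end. In both members C7-C1 breaks, and no pair of atoms that was unbonded on the left-hand side is bonded on the right-hand side. N3-C1 rises to a double bond, C7-C2 rises to a double bond, and C2-N3 drops to a single bond. The stereocentre at C1 on the left-hand side is gone on the right-hand side. In the pentafluorophenyl member the changed group is bonded to C2 through a carbon of its fluorinated ring; in the acetyl member it is bonded to C2 through its carbonyl carbon. That group therefore sits directly on an atom whose bonds change, on both sides of the reaction. On the left-hand side its carbon neighbour C2 is double-bonded to N3 and singly bonded to C7, the atom at one end of the broken bond; on the right-hand side C2 is double-bonded to C7 and singly bonded to N3.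

A difference of 1.0 kcal/mol or less is too close to call; above that, the lower reaction energy is the more negative or less positive one; right-hand side less left-hand side, taken between the reactant and the product, each at its lowest located minimum: that is either member's reaction energy; the reaction energies compared are electronic ones, for the gas phase; structures are not part of the comparison: reactants and products are those optimised at B3LYP-D3(BJ)/def2-SVP for both levels.

The pentafluorophenyl member's reaction energy at B3LYP/def2-SVP amounts to -4.5 kcal/mol, the acetyl member's to -8.1 kcal/mol: the acetyl member is lower in reaction energy by 3.6 kcal/mol.

At B3LYP-D3(BJ)/def2-SVP the reaction energy of the pentafluorophenyl member is -5.0 kcal/mol and that of the acetyl member -8.4 kcal/mol; the two differ by 3.4 kcal/mol, with the acetyl member the lower.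

On paper, the acetyl member's reaction forwards and the pentafluorophenyl member's backwards add up to an exchange, whose energy is the acetyl member's reaction energy less the pentafluorophenyl member's.

On going from B3LYP/def2-SVP to B3LYP-D3(BJ)/def2-SVP the reaction energy of the pentafluorophenyl member shifts by -0.5 kcal/mol, the one of the acetyl member by -0.3 kcal/mol: the difference goes from -3.6 kcal/mol to -3.4 kcal/mol, a change of 0.2 kcal/mol.

For this class the count runs over 399 pairs, which draw on 336 reactions: this change of level shifts a reaction energy by 1.0 kcal/mol and the difference within a pair by 0.3 kcal/mol, median sizes; in eight pairs out of ten the difference changes by at most 0.7 kcal/mol; a lower member can be named at B3LYP/def2-SVP in 312 pairs: at B3LYP-D3(BJ)/def2-SVP the same member is lower in 297, the other in 1, and the call is too close in 14; this pair is part of that count.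

If the pair is a new one of this class, the difference at B3LYP/def2-SVP serves as the estimate at B3LYP-D3(BJ)/def2-SVP, to within 0.7 kcal/mol eight times out of ten; the lower member stays the lower in 297 of 312 pairs that can be ranked; for a single reaction energy the median shift is 1.0 kcal/mol, two times the difference's 0.3 kcal/mol or more; agreement between the two settings is counted; the accuracy of either level is a separate matter.

This pair's own difference changes by 0.2 kcal/mol between the two settings, within the rule's 0.7 kcal/mol; at B3LYP/def2-SVP as at B3LYP-D3(BJ)/def2-SVP, the lower reaction energy belongs to the acetyl member.

How often such an estimate holds was counted on some computed cases of the class; for further cases it may hold less often.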